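`[OH+]=C([CH:9]=[CH2:8])/[C:6](C(F)(F)F)=[CH:2]/C(F)(F)F`

Which bonds have to be made and changed between C2, C6, C8 and C9 in `[OH+]=C([CH:9]=[CH2:8])/[C:6](C(F)(F)F)=[CH:2]/C(F)(F)F>>OC1=[C:6](C(F)(F)F)[C@@H:2](C(F)(F)F)[CH2:8][CH+:9]1`, and what does the barrier of this step come to?

The step drawn here, read from left to right, is a Nazarov cyclisation.

Start with the bonds, then. One new bond forms, C8-C2. C8-C9 drops to a single bond, and C6-C2 drops to a single bond as well. No bond breaks outright: the atoms of those two pairs stay joined.

Now look at what carries these atoms. The reactant is a cation, a protonated ketone. Its unlabelled carbon has a double bond to an oxygen that bears one hydrogen, and the formal positive charge is drawn on that oxygen. Two arms leave this carbon. One arm is a vinyl group: C9 is attached to the unlabelled carbon and bears one hydrogen, while C8 is the methylene end, with two hydrogens and no other group. The other arm begins at C6, which carries a trifluoromethyl group and has a double bond to C2. C2 bears one hydrogen and a second trifluoromethyl group. Read along the chain, the carbons run C8, C9, the unlabelled carbon, C6, C2, so the two atoms that join stand at its two ends.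

The product is a ring of five carbon atoms. C2 is now a stereocentre bearing its hydrogen and its trifluoromethyl group, and C8 is a ring methylene. C6 keeps its trifluoromethyl group and has a double bond to the unlabelled carbon, which bears a neutral hydroxyl group. The positive charge is drawn on C9, which carries one hydrogen.

Geometries from B3LYP-D3(BJ)/def2-SVP; on them electronic energies in the gas phase, barriers from the reactant at its lowest located minimum.

16.6 kcal/mol at B3LYP-D3(BJ)/def2-SVP, 16.9 kcal/mol at B3LYP-D3(BJ)/def2-TZVP: this step's barrier moves by +0.3 kcal/mol between the two.

In its class, 130 steps computed alike, the same change comes to -0.4 kcal/mol in the median and to between -1.5 kcal/mol and +0.2 kcal/mol in eight of ten: this step lies over the upper end of that span.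

A small median move, -0.4 kcal/mol: what counts on a next step of this class computed alike is the allowance, 1.1 kcal/mol around the barrier at B3LYP-D3(BJ)/def2-SVP with the median added: it held in eight of ten or more of these steps.

For this step the sum is 16.2 kcal/mol and the barrier at B3LYP-D3(BJ)/def2-TZVP 16.9 kcal/mol: 0.7 kcal/mol apart, within the allowance; the allowance is the longer of the span's two sides, so a step beyond the span's nearer end can still lie within the allowance; taken as it is, the barrier at B3LYP-D3(BJ)/def2-SVP misses that at B3LYP-D3(BJ)/def2-TZVP by 0.3 kcal/mol; this step is one of the 130 steps counted.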